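Bonds to make and break in `COC(OC)[C@H:9](C)[OH:6].C[N:7]=[CH2:2]>>COC(OC)[C:9](C)=[O:6].C[NH:7][CH3:2]`: H9-C2 and H6-N7 form, H9-C9 and O6-H6 break. C9 carries O6, H9, a methyl group and the carbon with the two methoxy groups. C2 is the methylene end of `[CH2:2]=[N:7]C`, and N7 carries a methyl group. H6 goes from O6 to N7, and H9 goes from C9 to C2. C9-O6 rises to a double bond and C2-N7 drops to a single bond. On the right stand `COC(OC)C(C)=O` and `CNC`. As drawn, from left to right, this step is an uncatalysed transfer of two hydrogens from an alcohol to an imine.

Note for later: the saddle point and the minima on both sides were optimised at B3LYP-D3(BJ)/def2-SVP in gas phase, and each other level below is a single point on those geometries. Open questions: how high is the barrier at the optimisation level, how far does the number differ at the others, and which way does each shift go? And what happens to the reaction energy from level to level? The level is B3LYP-D3(BJ)/def2-SVP in the gas phase, the energies are given in electronic energy and a barrier is counted from the separated molecules, unless something else is named.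

Shifts before barriers. The dispersion term comes up at once: at B3LYP-D3(BJ)/def2-SVP, in electronic energy, the D3(BJ) dispersion term lowers the barrier, counted from the separated molecules, by 5.6 kcal/mol. Then a different functional with its own basis set: going from B3LYP-D3(BJ)/def2-SVP to ωB97X-D/6-311+G(d,p)//B3LYP-D3(BJ)/def2-SVP, in electronic energy in the gas phase, raises the barrier, counted from the separated molecules, by 9.1 kcal/mol. That functional stays and the basis set changes for the next entry: going from B3LYP-D3(BJ)/def2-SVP to ωB97X-D/def2-TZVP//B3LYP-D3(BJ)/def2-SVP, in electronic energy in the gas phase, raises the barrier, counted from the separated molecules, by 9.5 kcal/mol. On that same basis set, a new functional closes the list: going from B3LYP-D3(BJ)/def2-SVP to ωB97M-V/def2-TZVP//B3LYP-D3(BJ)/def2-SVP, in electronic energy in the gas phase, raises the barrier, counted from the separated molecules, by 11.4 kcal/mol.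

Now the barriers themselves, in the same order. The starting figure from the calculation is a barrier of 17.1 kcal/mol above the separated molecules, in electronic energy at B3LYP-D3(BJ)/def2-SVP in the gas phase. With the dispersion term left out, there is a barrier of 22.7 kcal/mol above the separated molecules, in electronic energy at B3LYP/def2-SVP//B3LYP-D3(BJ)/def2-SVP in the gas phase. The next single point has a barrier of 26.2 kcal/mol above the separated molecules, in electronic energy at ωB97X-D/6-311+G(d,p)//B3LYP-D3(BJ)/def2-SVP in the gas phase. Swapping the basis set brings a barrier of 26.6 kcal/mol above the separated molecules, in electronic energy at ωB97X-D/def2-TZVP//B3LYP-D3(BJ)/def2-SVP in the gas phase. The closing entry is a barrier of 28.5 kcal/mol above the separated molecules, in electronic energy at ωB97M-V/def2-TZVP//B3LYP-D3(BJ)/def2-SVP in the gas phase.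

Reaction energies get their own note, again in that order. The optimisation level has a reaction energy of -8.7 kcal/mol between the separate, relaxed molecules of the two sides, in electronic energy at B3LYP-D3(BJ)/def2-SVP in the gas phase. With the dispersion term left out, the calculation has a reaction energy of -9.2 kcal/mol between the separate, relaxed molecules of the two sides, in electronic energy at B3LYP/def2-SVP//B3LYP-D3(BJ)/def2-SVP in the gas phase. The next single point comes to a reaction energy of -8.1 kcal/mol between the separate, relaxed molecules of the two sides, in electronic energy at ωB97X-D/6-311+G(d,p)//B3LYP-D3(BJ)/def2-SVP in the gas phase. Swapping the basis set brings a reaction energy of -8.3 kcal/mol between the separate, relaxed molecules of the two sides, in electronic energy at ωB97X-D/def2-TZVP//B3LYP-D3(BJ)/def2-SVP in the gas phase. The list ends with a reaction energy of -6.9 kcal/mol between the separate, relaxed molecules of the two sides, in electronic energy at ωB97M-V/def2-TZVP//B3LYP-D3(BJ)/def2-SVP in the gas phase.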